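What happens, bond by bond and energy by energy, when `C[C:2]#[N+:1][O-:3]` reacts with `CO/[CH:7]=[CH:8]/C#N` to give `CO[C@@H]1ON=C(C)[C@H]1C#N`?

The ring in which the bonds change has five atoms: C2, N1 and O3 from one molecule, C7 and C8 from the other. In the labelled structure `C[C:2]#[N+:1][O-:3]`, a methyl group is bonded to C2, a triple bond joins C2 to N1, and O3 is bonded to N1. N1 carries the formal positive charge and O3 the formal negative charge. C2 and O3 are thus the two ends of a chain of three atoms. In the labelled structure `CO/[CH:7]=[CH:8]/C#N`, a double bond joins C7 and C8. C7 bears the methoxy group and C8 bears the cyano group. In the drawn product, `CO[C@@H:7]1[O:3][N:1]=[C:2](C)[C@H:8]1C#N`, the ring is closed and carries no formal charges: O3 is bonded to C7, C2 is bonded to C8, and a double bond joins C2 and N1. C7 now holds both O3 and the methoxy oxygen. C8 holds the cyano group and is bonded to C2, which keeps its methyl group.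

Two bonds form, C2-C8 and O3-C7. C2-N1 drops to a double bond, and C8-C7 drops to a single bond.

As drawn, from left to right, this step is a 1,3-dipolar cycloaddition of a nitrile oxide to an alkene.

The measures used along the way are distances and bond orders, and bond orders are Wiberg bond orders in the IAO basis.

Several things are open. Does the path run in one stretch or in stages? Where on it does the transition state lie? How high is the barrier? Do the two new bonds change together or one after the other? And where does the energy stand at the far end of the path?

The level is B3LYP-D3(BJ)/def2-SVP in the gas phase and the energies are given in electronic energy, unless something else is named; a barrier is counted from the complex of the two partners.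

The answer begins with the shape of the path. The path runs in one stage.

The saddle point comes next. The transition state lies at 31% of the stretch of the path in which the bonds change. The atoms to look at there are the ends of the two new bonds, C2 facing C8 and O3 facing C7. At 31% of the stretch of the path in which the bonds change the electronic energy at B3LYP-D3(BJ)/def2-SVP in the gas phase is 18.1 kcal/mol above the complex of the two partners, with C2-C8 at 2.20 Å (bond order 0.29), O3-C7 at 2.27 Å (0.23).

What does that make of its position? Judged by how far the bond changes have come, the transition state is early.

How high is the saddle point? The calculation finds a barrier of 18.1 kcal/mol in electronic energy above the complex of the two partners at B3LYP-D3(BJ)/def2-SVP in the gas phase. Beside that stands a barrier of 19.6 kcal/mol in electronic energy above the complex of the two partners at ωB97M-V/def2-TZVP//B3LYP-D3(BJ)/def2-SVP in the gas phase.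

Now the question about the two new bonds, taken one at a time. C2-C8 reaches half of its change at 44% of the stretch of the path in which the bonds change. O3-C7 reaches half of its change at 57% of that stretch.

The next place to look is beyond the saddle point, at the same two pairs of atoms in the ring.

At 74% of the stretch of the path in which the bonds change the electronic energy at B3LYP-D3(BJ)/def2-SVP in the gas phase is 5.2 kcal/mol below the complex of the two partners, with C2-C8 at 1.68 Å (bond order 0.84), O3-C7 at 1.88 Å (0.61). At 74% of that stretch the path is not yet at its end: the energy there lies 22.9 kcal/mol above the minimum at the product end of the path. The step as a whole comes with a reaction energy in electronic energy between the minima at the two ends of the path at B3LYP-D3(BJ)/def2-SVP in the gas phase that comes to -28.1 kcal/mol. B3LYP-D3(BJ)/def2-SVP puts this step's reaction energy too high: on the same geometries ωB97M-V/def2-TZVP gives -38.7 kcal/mol.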